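Which groups sit on or next to the reacting atoms of `C1C[N+:6]([O-:5])=[CH:1]C1.C[N:8]=[CH2:7]>>C[N:8]1[C@H:1]2CCC[N:6]2[O:5][CH2:7]1`?

The step drawn here, read from left to right, is a 1,3-dipolar cycloaddition of a nitrone to an imine.

The nitrone is a ring of five atoms. N6 carries a positive charge and bears O5, which carries a negative charge; N6 is double-bonded to C1, which bears one hydrogen and a ring methylene group. The imine has a methyl group on N8 and a methylene end at C7.

Which bonds change? C1-N8 forms between the nitrone carbon and the imine nitrogen, and O5-C7 forms between the nitrone oxygen and the imine carbon. C1-N6 drops to a single bond, and N8-C7 drops to a single bond.

What do the reacting atoms look like in the end? In the product, C1 is a stereocentre drawn in one configuration, and C7 is a methylene group between O5 and N8. N6 and O5 carry no formal charge. At the saddle point the reacting atoms form a ring of five atoms, and the transition state is exo.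

Barriers are heights above the separated molecules; a solvent model enters by single points alone, on the geometries optimised in the gas phase; one level serves throughout, B3LYP-D3(BJ)/def2-SVP, and the energies are electronic. This step's barrier stands at 7.8 kcal/mol in the gas phase and at 11.5 kcal/mol in a conductor-like polarizable continuum model of acetonitrile, and the shift is +3.7 kcal/mol. With 63 steps of this class counted, the shifts centre on a median of +3.7 kcal/mol, with eight of ten inside +2.4 kcal/mol to +4.8 kcal/mol; this step is one of the counted; it lies within that span. As for a further step of this class, the estimate of the barrier in the conductor-like model of acetonitrile is the value in the gas phase plus 3.7 kcal/mol; the margin that goes with the estimate is 1.3 kcal/mol, the span's greatest distance from the median; the margin takes up the spread of the shift: how near a continuum model comes to a real solvent is another matter. For the step at hand, 7.8 kcal/mol plus 3.7 kcal/mol gives 11.5 kcal/mol, the very value computed in the conductor-like model of acetonitrile, to the tenth; with nothing added the gap would be 3.7 kcal/mol.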